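The ring of reacting atoms at the transition state of `F[C:6]([CH:4]=[CH2:1])=[CH2:2].FC(F)[CH:3]=[O:9]>>FC(F)[C@@H:3]1[CH2:2][C:6](F)=[CH:4][CH2:1][O:9]1` has six atoms: C1, C4, C6, C2, C3 and O9. The transition state is exo, with the difluoromethyl group as the reference group.

The step drawn here, read from left to right, is a hetero-Diels-Alder reaction of a diene with a heterodienophile.

What does the drawing say about that ring? C1 and C2 are the two methylene ends of the diene, and C6 carries the fluorine. C3 is the carbonyl carbon of the aldehyde and bears the difluoromethyl group. C2-C3 is a new bond and C1-O9 is a new bond, so two bonds form and the ring closes. C6-C4 rises to a double bond, while C2-C6, C4-C1 and C3-O9 each drop to a single bond.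

Where do the structures come from? The saddle point and the minima on both sides were optimised at B3LYP-D3(BJ)/def2-SVP, and every other level named from now on is a single point on those geometries. Two questions stay open: how high is the barrier at each level, and how far apart do the levels put it?

What is the barrier at the level of the geometry? What follows is electronic energy at B3LYP-D3(BJ)/def2-SVP in the gas phase, with each barrier counted from the separated molecules, wherever nothing else is named. For this step the calculation has a barrier that comes to 12.0 kcal/mol in electronic energy above the separated molecules at B3LYP-D3(BJ)/def2-SVP in the gas phase.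

What comes out when only the basis set is changed? A single point on the same saddle point yields a barrier that comes to 16.8 kcal/mol in electronic energy above the separated molecules at B3LYP-D3(BJ)/def2-TZVP//B3LYP-D3(BJ)/def2-SVP in the gas phase.

And with other functionals and other basis sets? The next single point brings a barrier that comes to 16.6 kcal/mol in electronic energy above the separated molecules at M06-2X/6-311+G(d,p)//B3LYP-D3(BJ)/def2-SVP in the gas phase. The last one brings a barrier that comes to 18.4 kcal/mol in electronic energy above the separated molecules at ωB97M-V/def2-TZVP//B3LYP-D3(BJ)/def2-SVP in the gas phase.

What lies between the two sides of the step? The starting figure is a reaction energy that comes to -33.5 kcal/mol in electronic energy between the separate, relaxed molecules of the two sides at B3LYP-D3(BJ)/def2-SVP in the gas phase. Next stands a reaction energy that comes to -26.2 kcal/mol in electronic energy between the separate, relaxed molecules of the two sides at B3LYP-D3(BJ)/def2-TZVP//B3LYP-D3(BJ)/def2-SVP in the gas phase. Then comes a reaction energy that comes to -35.3 kcal/mol in electronic energy between the separate, relaxed molecules of the two sides at M06-2X/6-311+G(d,p)//B3LYP-D3(BJ)/def2-SVP in the gas phase. The last entry is a reaction energy that comes to -33.5 kcal/mol in electronic energy between the separate, relaxed molecules of the two sides at ωB97M-V/def2-TZVP//B3LYP-D3(BJ)/def2-SVP in the gas phase.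

How far does each barrier stand from the one at the level of the geometry? Take the change of basis set alone: going from B3LYP-D3(BJ)/def2-SVP to B3LYP-D3(BJ)/def2-TZVP//B3LYP-D3(BJ)/def2-SVP, in electronic energy in the gas phase, raises the barrier, counted from the separated molecules, by 4.8 kcal/mol. For the next level, going from B3LYP-D3(BJ)/def2-SVP to M06-2X/6-311+G(d,p)//B3LYP-D3(BJ)/def2-SVP, in electronic energy in the gas phase, raises the barrier, counted from the separated molecules, by 4.6 kcal/mol. For the last level, going from B3LYP-D3(BJ)/def2-SVP to ωB97M-V/def2-TZVP//B3LYP-D3(BJ)/def2-SVP, in electronic energy in the gas phase, raises the barrier, counted from the separated molecules, by 6.4 kcal/mol.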